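Someone shown only the structures of this step, the bonds that change, the level and the medium has no number of the calculation to go on, and that was the position of the forecaster here. The step as drawn is `O=[c:2]1[o:4][n:8][c:5](-[c:7]2ccc(-c3ncco3)nc2)[o:6]1>>O=[C:2]=[O:4].c1coc(-c2cc[c:7]([N:8]=[C:5]=[O:6])cn2)n1`. As drawn, from left to right, this step is a loss of carbon dioxide from a dioxazolone to an isocyanate (the Lossen type). The reactant `O=[c:2]1[o:4][n:8][c:5](-[c:7]2ccc(-c3ncco3)nc2)[o:6]1` holds a five-membered ring of C2, O4, N8, C5 and O6. C2 carries a carbonyl oxygen outside the ring, and C5 carries a pyridine ring through C7. That pyridine ring in turn bears an oxazole ring. The products are `O=[C:2]=[O:4]`, built from C2, O4 and the carbonyl oxygen, and `[O:6]=[C:5]=[N:8][c:7]1ccc(-c2ncco2)nc1`, in which N8, C5 and O6 form the isocyanate group on C7. Three bonds break, C7-C5, N8-O4 and C2-O6, and one forms, C7-N8. The pyridine ring thus passes from C5 to N8 while the five-membered ring comes apart.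

The forecaster reasoned that the weak nitrogen-oxygen bond would be the natural trigger. It thought that nitrogen would become electron-poor as N8-O4 lengthened, and that the pyridine ring would then migrate toward it. The forecaster judged that a pyridine ring carrying an oxazole substituent would migrate somewhat less eagerly than an electron-rich aryl group. It concluded that a rearrangement of this kind should need heating. The forecaster expected N8-O4 to be well on its way to breaking at the transition state because it thought this the weakest bond. It reasoned that the cleavage of that bond would demand the migration. C2-O6 was expected to lag somewhat, since the loss of carbon dioxide should come behind the electronic reorganization. The new bond C7-N8 should be only partly formed. The forecaster concluded that the transition state would be central, lying roughly midway between reactant and products.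

The calculation now takes over, beginning with the height of the step. Energies are given in electronic energy with zero-point energy at ωB97M-V/def2-TZVP//B3LYP-D3(BJ)/def2-SVP in the gas phase, unless something else is named, and a barrier is counted from the minimum at the reactant end of the path. The computed path has a barrier of 41.3 kcal/mol in electronic energy with zero-point energy above the minimum at the reactant end of the path at ωB97M-V/def2-TZVP//B3LYP-D3(BJ)/def2-SVP in the gas phase. The blind forecast of 34.0 kcal/mol for the barrier in electronic energy with zero-point energy above the minimum at the reactant end of the path at ωB97M-V/def2-TZVP//B3LYP-D3(BJ)/def2-SVP in the gas phase lies 7.3 kcal/mol under the calculated value. For the whole step, the energy balance is a -43.8 kcal/mol reaction energy in electronic energy with zero-point energy between the minima at the two ends of the path at ωB97M-V/def2-TZVP//B3LYP-D3(BJ)/def2-SVP in the gas phase.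

The geometry of the saddle point comes next, starting at the nitrogen-oxygen bond of the ring. The ring has N8-O4 at 1.40 Å at the reactant end of the path, and the saddle point has N8-O4 at 1.93 Å at the transition state. The forecast of 1.90 Å for N8-O4 is 0.03 Å shorter than the calculated value and counts as a hit. On the other side of the ring, the optimised reactant shows C2-O6 at 1.38 Å at the reactant end of the path, and the saddle point shows C2-O6 at 2.14 Å at the transition state. The forecast of 1.70 Å for C2-O6 is 0.44 Å shorter than the calculated value. At the migrating carbon the structures show C7-C5 at 1.45 Å at the reactant end of the path and C7-C5 at 1.52 Å at the transition state. The bond that forms has C7-N8 at 2.15 Å, and it ends as C7-N8 at 1.38 Å at the product end of the path.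

For the electronic side of the change, the bond orders are of Wiberg's kind, in the IAO basis and the charges are IAO charges, at B3LYP-D3(BJ)/def2-SVP. The two ring bonds that break show N8-O4 with a bond order of 0.35 at the transition state and C2-O6 with a bond order of 0.19. In the products O4-C2 and C5-O6 are drawn as double bonds. These two ring bonds stand as C5-O6 with a bond order of 1.50 at the transition state and O4-C2 with a bond order of 1.67. The ring oxygen atoms carry charge as well. The ring has O6 with a charge of -0.30 e at the reactant end of the path, and the saddle point has O6 with a charge of -0.47 e at the transition state. The same comparison for the other ring oxygen gives O4 with a charge of -0.21 e at the reactant end of the path and O4 with a charge of -0.30 e at the transition state.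

Progress along the four changing bonds can now be set out. For the bonds of the ring, N8-O4 stands at 65% of its change in bond order, and C2-O6 stands at 80% of its change in bond order. The forecast that C2-O6 would lag does not hold: it is ahead of N8-O4. At the migrating carbon, C7-N8 stands at 14% of its change in bond order, and C7-C5 stands at 20% of its change in bond order. On average the four forming and breaking bonds stand at 45% of their change in bond order. As for the look of the saddle point, the blind forecast that the transition state would be central holds: the transition state is central.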